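`c1ccc(-[c:7]2[cH:9]cc[c:10]([O:8][CH2:5][CH:3]=[CH2:6])[cH:4]2)cc1`

Which bonds change in this allyl aryl ether, how high is the barrier, and where does the path lead?

The ring carbon C10 carries the oxygen O8, and O8 carries the allyl chain C5, C3, C6, with the double bond between C3 and C6. Next to C10 in the ring stands C4, which bears a hydrogen. The neighbour of C4 on its other side is C7, which bears the phenyl group, and C9 stands next to C7.

The step as drawn is `c1ccc(-[c:7]2[cH:9]cc[c:10]([O:8][CH2:5][CH:3]=[CH2:6])[cH:4]2)cc1>>C1=C[CH:9]=[C:7](c2ccccc2)[C@@H:4]([CH2:6][CH:3]=[CH2:5])[C:10]1=[O:8]`.

The step drawn here, read from left to right, is a Claisen-type [3,3]-sigmatropic rearrangement of an allyl vinyl or allyl aryl ether, sulfide or amine.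

C4-C6 forms and O8-C5 breaks. In the drawn product C10-O8 rises to a double bond, as do C5-C3 and C9-C7, while C3-C6, C4-C10 and C7-C4 each drop to a single bond. C4 now carries the hydrogen and the allyl chain, and the six-membered ring is a ketone.

From these structures the forecaster reasoned that the break-up of the benzene ring would set the height of the barrier. The forecaster judged O8-C5 to be the weaker and more polarised bond, and it expected that bond to lengthen first while C4-C6 would form behind it. It reasoned that the product would lie above the reactant in energy, and it expected a late transition state. A single stage with one transition state and no intermediate was expected as well.

Now the path. Here the level is B3LYP-D3(BJ)/def2-SVP in the gas phase, energies are told in electronic energy and a barrier is measured from the minimum at the reactant end of the path, save where something else is named. The charges are IAO charges and the bond orders are of Wiberg's kind, in the IAO basis.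

Take C4-C6 and O8-C5: 2% into the stretch of the path in which the bonds change, the electronic energy at B3LYP-D3(BJ)/def2-SVP in the gas phase stands at 12.1 kcal/mol above the minimum at the reactant end of the path; C4-C6 is 2.61 Å long (bond order 0.04), O8-C5 is 1.48 Å long (0.88).

Do the two bonds change together or one after the other? The blind forecast that O8-C5 would change before C4-C6 along the path holds: along the path O8-C5 changes before C4-C6. In figures, O8-C5 reaches half of its change at 40% of the stretch of the path in which the bonds change, and C4-C6 reaches half of its change at 61% of that stretch. The blind forecast that the path would run in one stage holds: the path runs in one stage.

Where does the transition state lie? The transition state is reached at 54% of the stretch of the path in which the bonds change. At the transition state, C4-C6 is less advanced than O8-C5. The shape there is a chair: the six atoms of the ring in which the bonds form and break lie roughly as in the chair form of cyclohexane. As for its position on the path, the blind forecast that the transition state would be late does not hold: at the transition state the two forming and breaking bonds stand, on average, at 54% of their change in bond order; under 40% counts as early and over 60% as late, so it is central; the per cent of the stretch measures something else, the place on the way.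

How high is the barrier? The calculation gives a barrier of 38.5 kcal/mol at ωB97M-V/def2-TZVP//B3LYP-D3(BJ)/def2-SVP in the gas phase, in electronic energy, above the minimum at the reactant end of the path. Beside it stands a barrier of 32.6 kcal/mol at B3LYP-D3(BJ)/def2-SVP in the gas phase, in electronic energy, above the minimum at the reactant end of the path. The blind forecast of 33.0 kcal/mol for the barrier in electronic energy above the minimum at the reactant end of the path at B3LYP-D3(BJ)/def2-SVP in the gas phase came out 0.4 kcal/mol too high, which counts as a hit.

Then look again at C4-C6 and O8-C5: 96% into the stretch of the path in which the bonds change, the electronic energy at B3LYP-D3(BJ)/def2-SVP in the gas phase stands at 18.4 kcal/mol above the minimum at the reactant end of the path; C4-C6 is 1.67 Å long (bond order 0.85), O8-C5 is 2.47 Å long (0.05).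

At 96% of that stretch the path is not yet at its end: the energy there lies 8.4 kcal/mol above the minimum at the product end of the path. The step has a reaction energy of 10.0 kcal/mol at B3LYP-D3(BJ)/def2-SVP in the gas phase, in electronic energy, between the minima at the two ends of the path.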